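How many numbers can one saddle point carry as its barrier, and what does each of them count?

Take this step and begin with the drawing: `O=C1CC[N+:7](=[CH2:3])[N-:1]1.COC[N:5]=[CH2:8]>>COC[N:5]1[CH2:3][N:7]2CCC(=O)[N:1]2[CH2:8]1`. On the left stands a five-membered ring that holds N1 and N7 side by side. N7 bears the positive formal charge and carries the exocyclic methylene carbon C3 through a double bond. N1 bears the negative formal charge and sits next to the carbonyl group of the ring. In the partner, N5 is double-bonded to the methylene carbon C8 and carries the methoxymethyl group.

Reading across the arrow, C3-N5 forms and N1-C8 forms. C3-N7 drops to a single bond, and N5-C8 drops to a single bond. The two formal charges are gone on the right, and a new five-membered ring of N1, N7, C3, N5 and C8 shares the atoms N1 and N7 with the old one. The step drawn here, read from left to right, is a 1,3-dipolar cycloaddition of an azomethine imine to an imine. The saddle point of this step has the exo shape.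

Now to your question. How high is the climb to that saddle point? From which point on the path does the count begin? What becomes of the number when the energy comes from another method?

One convention covers everything below: the level is ωB97M-V/def2-TZVP//B3LYP-D3(BJ)/def2-SVP in the gas phase and the energies are given in electronic energy, unless something else is named; a barrier is counted from the separated molecules. For this step the calculation arrives at a barrier in electronic energy above the separated molecules at ωB97M-V/def2-TZVP//B3LYP-D3(BJ)/def2-SVP in the gas phase that comes to 7.5 kcal/mol.

Now look at the zero. The two molecules, apart from each other, are one possible start. The two partners also meet in a complex, and that minimum at the reactant end of the path is a start of its own. From there the same saddle point carries a barrier in electronic energy above the complex of the two partners at ωB97M-V/def2-TZVP//B3LYP-D3(BJ)/def2-SVP in the gas phase that comes to 15.0 kcal/mol. How far apart do the two zeros lie with the method that made the geometries? Counted from the complex of the two partners the barrier in electronic energy at B3LYP-D3(BJ)/def2-SVP in the gas phase is 10.2 kcal/mol higher than counted from the separated molecules. Keep basis-set superposition in mind: with a double-zeta basis, partners that sit close use each other's basis functions, so the complex and the saddle point both come out a few kcal/mol too low relative to the separated molecules.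

Keep that caution with those two zeros, and turn to the method. The geometries stay where they are, and only the energy evaluation changes. What does each method give? Side by side, the barrier in electronic energy above the separated molecules in the gas phase, always with the saddle point and the minima on both sides as optimised at B3LYP-D3(BJ)/def2-SVP, comes to 4.6 kcal/mol at B3LYP-D3(BJ)/def2-SVP, 12.4 kcal/mol at B3LYP/6-31G(d), 4.4 kcal/mol at B3LYP-D3(BJ)/6-31G(d), 2.6 kcal/mol at PBE0-D3(BJ)/def2-SVP and 7.5 kcal/mol at ωB97M-V/def2-TZVP. Each of these can be read against the method that produced the geometries. For the first comparison, going from B3LYP-D3(BJ)/def2-SVP to B3LYP/6-31G(d)//B3LYP-D3(BJ)/def2-SVP, in electronic energy in the gas phase, raises the barrier, counted from the separated molecules, by 7.8 kcal/mol. For the second, going from B3LYP-D3(BJ)/def2-SVP to B3LYP-D3(BJ)/6-31G(d)//B3LYP-D3(BJ)/def2-SVP, in electronic energy in the gas phase, moves the barrier, counted from the separated molecules, by 0.2 kcal/mol, which counts as about the same. For the third, going from B3LYP-D3(BJ)/def2-SVP to PBE0-D3(BJ)/def2-SVP//B3LYP-D3(BJ)/def2-SVP, in electronic energy in the gas phase, lowers the barrier, counted from the separated molecules, by 2.0 kcal/mol.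

Last, where does the step lead? The step has a -29.3 kcal/mol reaction energy in electronic energy between the minima at the two ends of the path at ωB97M-V/def2-TZVP//B3LYP-D3(BJ)/def2-SVP in the gas phase. The path shows a -24.6 kcal/mol reaction energy in electronic energy between the minima at the two ends of the path at B3LYP-D3(BJ)/def2-SVP in the gas phase.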